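Before any number is trusted, what do the drawings themselves say? The reactant `C=[c:4]1o[cH:2][c:8](N)[c:7]1=C` is a five-membered ring holding one oxygen. C4 sits next to that oxygen and carries a methylene group outside the ring. C7, its neighbour, carries a second such methylene group. C8 bears the amino group, and C2 is the ring carbon with one hydrogen, joined to the oxygen on its other side. The product `C=[C:4]1O[CH:2]1[C:8](N)=[C:7]=C` keeps the oxygen between C4 and C2, now in a three-membered ring, with C8 hanging from C2 as a side chain.

Which bonds must change to get there? C4-C2 forms, and this closes the small ring. C4-C7 breaks, and this opens the old one. C8-C7 rises to a double bond, so that C7 ends with two double bonds. C8-C2 drops to a single bond. At the saddle point the reacting atoms C4, C2, C8 and C7 form a ring of four atoms.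

How high is the climb, and by what convention is it counted? Throughout, energies are given in electronic energy at B3LYP-D3(BJ)/def2-SVP in the gas phase, unless something else is named, and a barrier is counted from the minimum at the reactant end of the path.

The saddle point and the minima on both sides were optimised at that level alone. What does a change of level do to the barrier? Take the same method without its added term as the opening case: in electronic energy in the gas phase, the change from B3LYP-D3(BJ)/def2-SVP to B3LYP/def2-SVP//B3LYP-D3(BJ)/def2-SVP moves the barrier, counted from the minimum at the reactant end of the path, by 0.9 kcal/mol, which counts as about the same. What of another level with another basis set? Here in electronic energy in the gas phase, the change from B3LYP-D3(BJ)/def2-SVP to M06-2X/def2-TZVP//B3LYP-D3(BJ)/def2-SVP moves the barrier, counted from the minimum at the reactant end of the path, by 0.9 kcal/mol, which counts as about the same. And the remaining level? There in electronic energy in the gas phase, the change from B3LYP-D3(BJ)/def2-SVP to ωB97M-V/def2-TZVP//B3LYP-D3(BJ)/def2-SVP moves the barrier, counted from the minimum at the reactant end of the path, by 0.3 kcal/mol, which counts as about the same.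

Which barriers stand beneath these shifts? In the same order of levels, on the geometries optimised at B3LYP-D3(BJ)/def2-SVP, the saddle point's and those of the minima on both sides, the barrier in electronic energy above the minimum at the reactant end of the path in the gas phase comes to 91.5 kcal/mol at B3LYP-D3(BJ)/def2-SVP, 90.5 kcal/mol at B3LYP/def2-SVP, 90.5 kcal/mol at M06-2X/def2-TZVP and 91.7 kcal/mol at ωB97M-V/def2-TZVP.

Where does the product minimum lie? The calculation finds a 51.3 kcal/mol reaction energy in electronic energy between the minima at the two ends of the path at B3LYP-D3(BJ)/def2-SVP in the gas phase. The single point that comes next has a 49.7 kcal/mol reaction energy in electronic energy between the minima at the two ends of the path at B3LYP/def2-SVP//B3LYP-D3(BJ)/def2-SVP in the gas phase. Then comes a 46.7 kcal/mol reaction energy in electronic energy between the minima at the two ends of the path at M06-2X/def2-TZVP//B3LYP-D3(BJ)/def2-SVP in the gas phase. The list closes with a 47.2 kcal/mol reaction energy in electronic energy between the minima at the two ends of the path at ωB97M-V/def2-TZVP//B3LYP-D3(BJ)/def2-SVP in the gas phase.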